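The reaction as drawn is `C[C:3]1=[CH:6][CH:5]=[CH:1]C1.C[N:4]=[O:2]>>C[C@:3]12C[C@H:1]([CH:5]=[CH:6]1)[N:4](C)[O:2]2`. Next to the reacting atoms there are two methyl groups: one sits on C3 of the ring of `CC1=CC=CC1`, and the other sits on N4 of `CN=O`. As drawn, from left to right, this step is a hetero-Diels-Alder reaction of a diene with a heterodienophile.

The diene is a methylcyclopentadiene, with double bonds C3-C6 and C1-C5 joined through the single bond C5-C6. Its two ends are C3 and C1. C3 carries the methyl group and no hydrogen, whereas C1 carries one hydrogen. C5 and C6, the inner carbons, each carry one hydrogen. The ring methylene is bonded to both C1 and C3, so the two ends of the diene are tied to each other through that one carbon.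

The partner is nitrosomethane, with the double bond N4-O2. N4 carries the methyl group, and O2 is a bare terminal oxygen.

Two bonds form: C1-N4 and C3-O2. The nitrogen of the partner joins the end of the diene that has the hydrogen, and the oxygen joins the end that has the methyl group. C5-C6 rises to a double bond. C1-C5 drops to a single bond, C6-C3 drops to a single bond, and N4-O2 drops to a single bond.

The product is a bicycle in which the old ring methylene is a one-carbon bridge between C1 and C3. C3 now bears the methyl group and O2, C1 bears its hydrogen and N4, and both are stereocentres as drawn.

The transition state in the calculation is exo, and at that saddle point the reacting atoms form a ring of six atoms.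

Electronic energies in the gas phase, barriers from the separated molecules; both levels on geometries from B3LYP-D3(BJ)/def2-SVP. This step's barrier is 19.7 kcal/mol at M06-2X/def2-TZVP and 19.4 kcal/mol at ωB97M-V/def2-TZVP: it moves by -0.3 kcal/mol. Among the 638 steps of its class computed alike the median move is -0.2 kcal/mol; between -1.2 kcal/mol and +0.8 kcal/mol lie eight of ten: this step lies inside that span. The class's median move, -0.2 kcal/mol, is small: what counts on a next step of this class computed alike is the allowance: the barrier at M06-2X/def2-TZVP with the median added came within 1.0 kcal/mol of the barrier at ωB97M-V/def2-TZVP in eight of ten or more of these steps. For this step the sum is 19.5 kcal/mol and the barrier at ωB97M-V/def2-TZVP 19.4 kcal/mol: 0.1 kcal/mol apart, within the allowance.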